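Look at what the drawn structures put on and next to the reacting atoms in `C/[CH:8]=[C:7](\N)[CH3:5].C/[N:4]=[CH:1]/C>>C[NH:4][CH:1](C)[CH:8](C)[C:7](N)=[CH2:5]`: a methyl group on C8, an amino group on C7 beside the methyl carbon C5, a methyl group on C1, and another methyl group on N4. Steps of two public data sets, computed anew, with the same pattern of forming, breaking and order-changing bonds between the same elements make up its class.

What are the two molecules? On the left you have `C/[CH:8]=[C:7](/[CH3:5])N`, an enamine. C8 and C7 share the carbon-carbon double bond, C8 carries one hydrogen and its methyl group, and C7 carries the amino group and C5. C5 is a methyl carbon, and one of its three hydrogens is named H5. Beside it you have `C/[CH:1]=[N:4]/C`, an imine. C1 and N4 share the double bond, C1 carries one hydrogen and a methyl group, and N4 carries one methyl group.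

Which bonds must change? You can read them off the labels on the two sides. Two bonds form: C1-C8 joins the two molecules, and N4-H5 gives the nitrogen a hydrogen. One bond breaks: C5-H5, which ties the named hydrogen to the methyl carbon. And the three remaining bonds? C7-C8 drops to a single bond, C5-C7 rises to a double bond, and C1-N4 drops to a single bond.

What do the reacting atoms form at the saddle point? A ring of six atoms: C1, C8, C7, C5, H5 and N4, in that order around the ring.

What is new in the product, `[CH2:5]=[C:7](N)[CH:8](C)[CH:1](C)[NH:4]C`? You now find the C1-C8 bond, an amine nitrogen N4 bearing the former H5, and a methylene end at C5, doubly bonded to C7, which keeps its amino group.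

Gas phase, electronic energies, barriers from the separated molecules; the geometries come from B3LYP-D3(BJ)/def2-SVP. The barrier of this step: 31.3 kcal/mol at B3LYP/def2-SVP; 21.7 kcal/mol at B3LYP-D3(BJ)/def2-SVP; the move, -9.6 kcal/mol. For that change the class's median is -6.9 kcal/mol over 52 steps computed alike; eight of ten lie between -8.7 kcal/mol and -5.7 kcal/mol; this step lies under the lower end of that span. Add the class's median to a barrier at B3LYP/def2-SVP: in eight of ten or more of these steps the sum lay within 1.8 kcal/mol of the barrier at B3LYP-D3(BJ)/def2-SVP; on a next step of the class allow for as much. This step's own sum, 24.4 kcal/mol, misses its barrier at B3LYP-D3(BJ)/def2-SVP by 2.7 kcal/mol: more than the allowance; with nothing added the two barriers lie 9.6 kcal/mol apart; this step is one of the 52 steps counted.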